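`[F:9][C:3][F:2].CC(C)(c1c(F)c(F)c(F)c(F)c1F)[C:7]#[CH:8]>>CC(C)(c1c(F)c(F)c(F)c(F)c1F)[C:7]1=[CH:8][C:3]1([F:9])[F:2]`

`[F:9][C:3][F:2].CC(C)(c1cccc(F)c1)[C:7]#[CH:8]>>CC(C)(c1cccc(F)c1)[C:7]1=[CH:8][C:3]1([F:9])[F:2]`

The pair shown is made of two reactions of a single class: from left to right as drawn, an addition of a singlet carbene to an alkyne (a cyclopropene forms) each time.

Swap one aryl group for another and you have the whole difference between these two drawings: the pentafluorophenyl member has fluorine on all five free positions of its aryl group, and the 3-fluorophenyl member has one fluorine, meta to the point of attachment, with hydrogen on the other four positions. On the left-hand side of each reaction stand two separate molecules. One is the carbene, with C3 carrying F2 and F9. The other is a terminal alkyne with its triple bond between C7 and C8; C8 carries a hydrogen, and C7 carries a carbon that bears two methyl groups and the aryl group. The right-hand side of each reaction is one molecule with a three-membered ring. Its ring atoms are C3, C7 and C8. Two bonds form, C3-C8 and C3-C7. The triple bond C7-C8 of the left-hand side is drawn as a double bond on the right-hand side. As drawn, no bond is gone. The changed group sits on none of C3, C7 and C8. It is bonded to the carbon that bears the two methyl groups, and that carbon is bonded to C7, so one carbon stands between the aryl group and C7 on both sides of each reaction.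

Neither kind of energy has structures of its own: structures and harmonic frequencies are those of B3LYP-D3(BJ)/def2-SVP; a difference of 1.0 kcal/mol or less is too close to call; above that, the lower reaction energy is the more negative or less positive one; neither the level nor the medium changes: each number is a reaction energy at B3LYP-D3(BJ)/def2-SVP in the gas phase; either member's reaction energy is a difference between the separate, relaxed molecules of the two sides: right-hand side less left-hand side; in the free energies the temperature is 298.15 K and each molecule is an ideal gas at 1 atm; two molecules end as one in both reactions: translation and rotation are given up for vibration, a loss of entropy that the free energy counts and the electronic energy does not.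

For the reaction energy in electronic energy the calculation returns -58.7 kcal/mol for the pentafluorophenyl member and -57.8 kcal/mol for the 3-fluorophenyl member; neither is named as the lower, since 0.9 kcal/mol is too close to call.

The pentafluorophenyl member's reaction energy in free energy amounts to -43.1 kcal/mol, the 3-fluorophenyl member's to -42.0 kcal/mol; the difference comes to 1.1 kcal/mol, and the lower value belongs to the pentafluorophenyl member.

Run the 3-fluorophenyl member's reaction forwards and the pentafluorophenyl member's backwards, on paper: the energy of that exchange is the 3-fluorophenyl member's reaction energy less the pentafluorophenyl member's.

The pentafluorophenyl member's reaction energy shifts by +15.6 kcal/mol between electronic energy and free energy; the 3-fluorophenyl member's shifts by +15.8 kcal/mol: the difference goes from +0.9 kcal/mol to +1.1 kcal/mol, a change of 0.2 kcal/mol.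

In this class, where 177 pairs of 135 reactions are counted, one reaction energy shifts by 15.8 kcal/mol and a pair's difference by 0.5 kcal/mol (median sizes); in eight pairs out of ten the difference changes by 1.0 kcal/mol at most; ranking is possible in electronic energy for 79 pairs: in free energy the ranking comes out the same in 53, opposite in none, too close to call in 26; this pair was itself counted.

On a further pair from this class, the difference in electronic energy is kept as the estimate in free energy, with 1.0 kcal/mol either way covering eight cases out of ten; in 53 of the 79 ranked pairs the lower member stays the same; one reaction energy alone shifts by 15.8 kcal/mol in the median, at least double the 0.5 kcal/mol of a difference; whether the harmonic treatment is right in itself, these counts do not say.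

This pair's own difference changes by 0.2 kcal/mol between the two settings, within the rule's 1.0 kcal/mol; the call is too close in electronic energy; in free energy the lower reaction energy belongs to the pentafluorophenyl member.

How often such an estimate holds was counted on some computed cases of the class; for further cases it may hold less often.

The electronic reaction energies are better taken from ωB97M-V/def2-TZVP, which on the same geometries gives -51.5 kcal/mol for the pentafluorophenyl member and -51.0 kcal/mol for the 3-fluorophenyl member.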